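Question: in the step `C[N:5]=[C:7]=[N:9]C1OCCO1.C[C:8](=[O:1])[OH:6]>>C[NH:5]/[C:7](=[N:9]/C1OCCO1)[O:1][C:8](C)=[O:6]`, which bonds change, in what sequence, and how high is the barrier?

The carbodiimide ends in a methyl group on one side and a ring of five atoms, two of them oxygen, on the other. C7 sits between N5 and N9, with a double bond to each. The methyl group stands on N5, and N9 carries the ring carbon that lies between the two oxygens. In the acid, C8 carries a methyl group, the doubly bonded O1 and the hydroxyl oxygen O6, which holds H6. The step drawn here, read from left to right, is an addition of a carboxylic acid to a carbodiimide over a ring of six, giving the O-acylisourea. Two bonds form, N5-H6 and C7-O1, and O6-H6 breaks. As drawn, N5-C7 drops to a single bond, O1-C8 drops to a single bond and C8-O6 rises to a double bond.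

From the structures one would expect C7 to be strongly electrophilic and its two nitrogens to be basic. The forecaster reasoned that the acid would be a weak nucleophile through O1 but a good proton donor. It expected the proton to slide toward N5 first, and O1 would then close on C7. N5-H6 should therefore be ahead of C7-O1 at the saddle point. The path was expected to run in two stages, proton transfer and then closure of C7-O1, through one saddle point. The forecaster judged that the transition state would be central, with the proton transfer and the heavy-atom bond both partly done. The height of the barrier should reflect a reactive cumulene and a weakly nucleophilic attacking oxygen.

What follows is electronic energy at B3LYP-D3(BJ)/def2-SVP in the gas phase wherever nothing else is named, with each barrier counted from the complex of the two partners. Charges are IAO charges and bond orders are Wiberg bond orders in the IAO basis.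

Where on the path does the transition state lie? The transition state comes at 36% of the stretch of the path in which the bonds change. The blind forecast that the transition state would be central holds: the three forming and breaking bonds have made 51% of their change in bond order at the transition state, on average: by that measure (under 40% early, over 60% late) it is central; where it lies on the way, in per cent of the stretch, is another measure. The atoms to watch are H6 and O1. 36% into the stretch of the path in which the bonds change, the electronic energy at B3LYP-D3(BJ)/def2-SVP in the gas phase stands at 16.6 kcal/mol above the complex of the two partners; N5-H6 is 1.14 Å long (bond order 0.58), C7-O1 is 2.09 Å long (0.23), O6-H6 is 1.38 Å long (0.29).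

How high is this saddle point? One answer is a 19.4 kcal/mol barrier in electronic energy above the complex of the two partners at ωB97M-V/def2-TZVP//B3LYP-D3(BJ)/def2-SVP in the gas phase. The path's own answer is a 16.6 kcal/mol barrier in electronic energy above the complex of the two partners at B3LYP-D3(BJ)/def2-SVP in the gas phase. The blind forecast of 17.0 kcal/mol for the barrier in electronic energy above the complex of the two partners at B3LYP-D3(BJ)/def2-SVP in the gas phase came out 0.4 kcal/mol too high, which counts as a hit.

Do the bonds change together or one after the other? The blind forecast that N5-H6 would change before C7-O1 along the path holds: along the path C7-O1 lags behind N5-H6. For the proton itself, along the path O6-H6 and N5-H6 change together. As for the shape of the path, the blind forecast that the path would run in two stages does not hold: the path runs in one stage.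

Next, the bond to look at is C7-O1. 97% into the stretch of the path in which the bonds change, the electronic energy at B3LYP-D3(BJ)/def2-SVP in the gas phase stands at 3.2 kcal/mol above the complex of the two partners; N5-H6 is 1.02 Å long (bond order 0.81), C7-O1 is 1.46 Å long (0.85), O6-H6 is 1.73 Å long (0.08). The point at 97% of that stretch is not the path's end: its energy stands 7.4 kcal/mol above the minimum at the product end of the path. The calculation finds a reaction energy of -4.2 kcal/mol in electronic energy between the minima at the two ends of the path at B3LYP-D3(BJ)/def2-SVP in the gas phase.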